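Start with the two molecules as drawn. The first, `Cl[C:7]#[N+:3][O-:9]`, is a chain of three reacting atoms: carbon C7 carries a chlorine and a triple bond to N3, N3 has the formal positive charge, and O9 at the other end has the negative one. The second, `O=C1C=C(Cl)C(=O)[CH:6]=[CH:1]1`, is a six-membered ring with two ketone groups and two carbon-carbon double bonds. One of these double bonds bears a chlorine and stays as it is. The other one, C6-C1, has a hydrogen on each carbon, and each of these carbons sits next to a ketone carbon. The ketone beside C6 is the one that also adjoins the chlorine-bearing carbon.

In the product `O=C1C=C(Cl)C(=O)[C@@H:6]2[C:7](Cl)=[N:3][O:9][C@H:1]12` two new bonds are drawn. C7-C6 forms and O9-C1 forms, so a new five-membered ring is fused onto the six-membered one. The bond C6-C1 drops to a single bond, and the triple bond between C7 and N3 becomes a double bond. At the saddle point the reacting atoms form a ring of five atoms. That saddle point, and the minima on both sides of it, were optimised at B3LYP-D3(BJ)/def2-SVP in the gas phase; each other level is a single point on those structures.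

A chemist who finds a barrier quoted for this step has two things to ask. By how much does the number differ when the level is changed? And how high is the barrier at each level?

A word on conventions: unless something else is named, an energy here is an electronic energy at B3LYP-D3(BJ)/def2-SVP in the gas phase, and a barrier is counted from the separated molecules.

The shifts come before the barriers themselves. Staying with the same family of names, in electronic energy in the gas phase, the change from B3LYP-D3(BJ)/def2-SVP to B3LYP/def2-SVP//B3LYP-D3(BJ)/def2-SVP raises the barrier, counted from the separated molecules, by 8.0 kcal/mol. For the remaining level, in electronic energy in the gas phase, the change from B3LYP-D3(BJ)/def2-SVP to M06-2X/6-31G(d)//B3LYP-D3(BJ)/def2-SVP raises the barrier, counted from the separated molecules, by 4.3 kcal/mol.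

Now the barriers. At the geometry's own level the calculation finds a barrier in electronic energy above the separated molecules at B3LYP-D3(BJ)/def2-SVP in the gas phase that comes to 1.1 kcal/mol. Next stands a barrier in electronic energy above the separated molecules at B3LYP/def2-SVP//B3LYP-D3(BJ)/def2-SVP in the gas phase that comes to 9.1 kcal/mol. The third entry is a barrier in electronic energy above the separated molecules at M06-2X/6-31G(d)//B3LYP-D3(BJ)/def2-SVP in the gas phase that comes to 5.4 kcal/mol.

What does the ring closure give back? The computed answer begins with a -42.2 kcal/mol reaction energy in electronic energy between the separate, relaxed molecules of the two sides at B3LYP-D3(BJ)/def2-SVP in the gas phase. Beside it stands a -35.2 kcal/mol reaction energy in electronic energy between the separate, relaxed molecules of the two sides at B3LYP/def2-SVP//B3LYP-D3(BJ)/def2-SVP in the gas phase. The remaining value is a -52.8 kcal/mol reaction energy in electronic energy between the separate, relaxed molecules of the two sides at M06-2X/6-31G(d)//B3LYP-D3(BJ)/def2-SVP in the gas phase.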